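What happens to the bonds in this reaction, and how high is its barrier?

Look at the reaction as drawn, `CN(C)C(=O)[C@H:6]([CH3:3])[Se@:8](C)=[O:4]>>CN(C)C(=O)[CH:6]=[CH2:3].C[Se:8][OH:4]`, and at the groups on and next to its reacting atoms.

As drawn, from left to right, this step is a selenoxide syn elimination.

The single reactant is `[CH3:3][C@@H:6](C(=O)N(C)C)[Se@:8](C)=[O:4]`. Its carbon C6 carries four different groups: a hydrogen, the carbonyl carbon of a dimethylamide group, the carbon C3 and the selenium atom Se8. C3 is a methyl carbon with three hydrogens, and one of them is named H3. Se8 carries a methyl group of its own and the oxygen O4, which is drawn with a double bond to selenium. The reacting atoms are therefore linked in a short chain: H3 on C3, C3 on C6, C6 on Se8 and Se8 on O4. Both C6 and Se8 are drawn with a defined stereochemistry. The carbonyl group, the two methyl groups on nitrogen and the methyl group on selenium take part in none of the bond changes.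

Now read the changes along that chain. In the same step, the H3-C3 bond breaks, the H3-O4 bond forms and the C6-Se8 bond breaks, which gives two separate molecules. The C3-C6 bond rises to a double bond in `[CH2:3]=[CH:6]C(=O)N(C)C`, where C3 is now a methylene end and C6 bears one hydrogen and the amide carbonyl carbon. The Se8-O4 bond drops to a single bond in `C[Se:8][OH:4]`, where Se8 bears its methyl group and O4 bears the former H3. At the saddle point, the reacting atoms C3, H3, O4, Se8 and C6 form a ring of five atoms, with the amide carbonyl group s-cis to the forming C3-C6 double bond.

Counted from the reactant at its lowest located minimum; in this class one molecule passes through the saddle point; all at B3LYP-D3(BJ)/def2-SVP in the gas phase, the geometries and harmonic frequencies too.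

Added here is the change in zero-point energy, the energy that a molecule's vibrations keep even at absolute zero.

The barrier goes from 20.5 kcal/mol in electronic energy to 16.7 kcal/mol with zero-point energy: by -3.8 kcal/mol.

Four in five of 69 counted reactions of the class show a correction from -3.9 kcal/mol to -3.3 kcal/mol, median -3.6 kcal/mol.

A margin of 0.3 kcal/mol around the electronic barrier less 3.6 kcal/mol took in at least four in five of these reactions: keep it for a further reaction.

20.5 kcal/mol less 3.6 kcal/mol leaves 16.9 kcal/mol; computed: 16.7 kcal/mol; the gap, 0.2 kcal/mol, lies inside the margin. On the same geometries the more reliable ωB97M-V/def2-TZVP gives this step an electronic barrier of 28.3 kcal/mol.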